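Start with what sits on the reacting atoms. The nitrile oxide `C[C:5]#[N+:6][O-:9]` has a methyl group on C5, at the carbon end of its chain of three atoms, C5, N6 and O9. C5 is triple-bonded to N6, N6 carries the formal positive charge, and O9, at the other end, carries the formal negative charge. The aldehyde `C[C@@H](Br)[CH:1]=[O:8]` has its carbonyl group in C1 and O8. C1 bears one hydrogen and a neighbouring carbon that holds a bromine atom, a methyl group and a hydrogen. That neighbouring carbon is a stereocentre as drawn, one bond away from the reacting atoms. Written out, the step is `C[C:5]#[N+:6][O-:9].C[C@@H](Br)[CH:1]=[O:8]>>C[C@@H](Br)[C@@H:1]1[O:9][N:6]=[C:5](C)[O:8]1`.

The step drawn here, read from left to right, is a 1,3-dipolar cycloaddition of a nitrile oxide to a carbonyl group.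

Two bonds form, and each joins one end of the nitrile oxide to one atom of the carbonyl group. The carbon end meets the carbonyl oxygen: the new bond C5-O8 forms. The oxygen end meets the carbonyl carbon: the new bond O9-C1 forms. C5-N6, drawn as a triple bond in the nitrile oxide, drops to a double bond. O8-C1 drops to a single bond. The product `C[C:5]1=[N:6][O:9][C@@H:1]([C@@H](C)Br)[O:8]1` carries one new ring, which runs through C1, O9, N6, C5 and O8 and closes back at C1. Both formal charges are gone from the drawing. C5 keeps its methyl group, and C1 now bears two ring oxygens, a hydrogen and the carbon with the bromine, which makes C1 a new stereocentre as drawn. The bromine and the carbon that holds it stand outside the list of bonds that change.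

B3LYP-D3(BJ)/def2-SVP for energies, geometries and harmonic frequencies alike, ideal gases at 298.15 K and 1 atm each; in this class two molecules meet at the saddle point, and barriers count from the separated molecules. Added here are the changes in zero-point energy and thermal enthalpy and the entropy term, which is minus the temperature times the change in entropy. 6.9 kcal/mol in electronic energy, 19.7 kcal/mol in free energy: a correction of +12.8 kcal/mol. By itself the entropy term is +12.4 kcal/mol: two molecules that moved freely are one unit at the saddle point, and that motion is now vibration. 47 reactions of the class are counted: their median correction is +13.7 kcal/mol, and four of five run from +12.7 kcal/mol to +14.8 kcal/mol; here it lies inside that range. Among these reactions a correction of +13.7 kcal/mol brought the electronic barrier to the one in free energy, within a margin of 1.1 kcal/mol, in at least four cases in five. This reaction's own sum, 20.6 kcal/mol, misses the computed 19.7 kcal/mol by 0.9 kcal/mol: inside the margin.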